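Notes to self on the loss of carbon monoxide from `CNC(=O)C(=O)NO`. What the forecaster could see: the drawn structures, the list of bonds that change, the level and the medium. What it could not see: any energy, any length, any bond order from the calculation.

The structures first. The labelled reaction is `CN[C:3](=O)[C:1](=[O:5])[NH:6]O>>[O+:5]#[C-:1].CN[C:3](=O)[NH:6]O`. In the reactant two carbonyl carbons, C1 and C3, are joined directly. C1 carries O5 and the nitrogen N6, which bears a hydroxyl group. C3 carries its own oxygen and the methylamino group. In the products C1 and O5 leave as `[C-:1]#[O+:5]`, and N6 is now attached to C3, giving `CN[C:3](=O)[NH:6]O`. Reading that off: N6-C3 forms, C1-C3 breaks, N6-C1 breaks. The three atoms C1, C3 and N6 make a three-membered ring at the saddle point, and O5 hangs outside that ring on C1.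

Now the forecast, retold briefly. The forecaster pictured N6 bridging both carbons while C1 is being expelled. It reasoned that the step should be costly, since the departing carbon gives up two sigma bonds. The forecaster argued that the lone pair of the migrating nitrogen and the pi systems of both carbonyl groups would be poorly aligned in the three-centre arrangement. It thought that the lone pair on N6 could push into C3 as C1-C3 stretches, and that the conjugation of the amide in the reactant would be partly given up on the way. From this the forecaster concluded that the barrier should be that of a typical thermal decarbonylation of an alpha-keto carbonyl compound. On geometry, the forecaster assumed that the departure of carbon monoxide would be the dominant motion, so that C1-C3 should be strongly stretched. It expected N6-C1 to be stretched too, but to stay the shorter of the two, since N6 would remain close to both carbons. As to position on the path, the forecaster guessed a saddle point midway between the two ends.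

On to the calculation, geometry first. The path has a single stage, and the saddle point has a single imaginary frequency of 539i cm-1. Starting with the carbon-carbon bond, the optimised reactant has C1-C3 measuring 1.53 Å at the reactant end of the path, and the saddle point has C1-C3 measuring 2.02 Å at the transition state. For this length, the forecast of 2.05 Å for C1-C3 came out 0.03 Å too long, which counts as a hit. Next the bond from nitrogen to the departing carbon: the path begins with N6-C1 measuring 1.34 Å at the reactant end of the path and reaches N6-C1 measuring 1.50 Å at the transition state. The forecast of 1.85 Å for N6-C1 came out 0.35 Å too long. The new bond shows N6-C3 measuring 1.84 Å, on its way to N6-C3 measuring 1.41 Å at the product end of the path.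

What moves in the imaginary mode? C1-C3 makes up 51% of the stretching of the three forming and breaking bonds in the imaginary mode; N6-C3 makes up 27% of the stretching of the three forming and breaking bonds in the imaginary mode, and N6-C1 makes up 22% of the stretching of the three forming and breaking bonds in the imaginary mode.

Then the bond orders. A convention to fix here: the charges are IAO charges and the bond orders are of Wiberg's kind, in the IAO basis, at B3LYP-D3(BJ)/def2-SVP. In these terms the bond order of C1-C3 at the transition state, 0.34, is smaller than that of N6-C1, 0.95. The saddle point also has N6-C3 with a bond order of 0.44 at the transition state and C1-O5 with a bond order of 1.81. Bond by bond, C1-C3 has made 62% of its change in bond order, N6-C3 has made 42% of its change in bond order, and N6-C1 has made 27% of its change in bond order. Over all three, the three forming and breaking bonds have made 44% of their change in bond order on average. Regarding where the saddle point lies, the blind forecast that the transition state would be central holds: the saddle point is central.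

Charges, always paired with the reactant value. C1 goes from a charge of 0.33 e on C1 at the reactant end of the path to a charge of 0.08 e on C1 at the transition state. C3 goes from a charge of 0.37 e on C3 at the reactant end of the path to a charge of 0.46 e on C3 at the transition state.

Finally the energies. The convention for these notes: the level is M06-2X/def2-TZVP//B3LYP-D3(BJ)/def2-SVP in the gas phase and the energies are given in electronic energy, unless something else is named; a barrier is counted from the minimum at the reactant end of the path. Between the two ends the calculation finds a reaction energy of 11.0 kcal/mol in electronic energy between the minima at the two ends of the path at M06-2X/def2-TZVP//B3LYP-D3(BJ)/def2-SVP in the gas phase. A second functional on the same geometries yields a barrier in electronic energy above the minimum at the reactant end of the path at ωB97M-V/def2-TZVP//B3LYP-D3(BJ)/def2-SVP in the gas phase that comes to 79.6 kcal/mol. The climb to the saddle point comes out as a barrier in electronic energy above the minimum at the reactant end of the path at M06-2X/def2-TZVP//B3LYP-D3(BJ)/def2-SVP in the gas phase that comes to 80.5 kcal/mol. Against that number, the blind forecast of 55.0 kcal/mol for the barrier in electronic energy above the minimum at the reactant end of the path at M06-2X/def2-TZVP//B3LYP-D3(BJ)/def2-SVP in the gas phase came out 25.5 kcal/mol too low.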